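At the saddle point of the step below, how long is the one bond that has to break, and how high does that point lie?

The step is `C[C:4]1=[CH:9][C@H:5](c2ncco2)[O:2]1>>C[C:4](/[CH:9]=[CH:5]\c1ncco1)=[O:2]`. As drawn, from left to right, this step is a four-electron ring opening of a 2H-oxete.

The reactant ring has four atoms, one of them oxygen. C5 carries a hydrogen and an oxazole ring, C4 a methyl group and C9 a hydrogen. O2-C5 breaks. As drawn, no bond forms between atoms not already joined. O2-C4 rises to a double bond, C9-C5 rises to a double bond, and C4-C9 drops to a single bond. Neither the methyl group nor the oxazole ring holds a bond on the list of changes.

Three questions come from the drawing. What length does O2-C5 reach at the transition state? Where do the other three bonds stand by then? And does charge gather on the oxygen as it parts from C5?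

The calculation finds O2-C5 measuring 1.49 Å at the reactant end of the path and O2-C5 measuring 2.03 Å at the transition state. Bond orders are Wiberg bond orders in the IAO basis and charges are IAO charges, at B3LYP-D3(BJ)/def2-SVP. The saddle point has a bond order of 0.46 for O2-C5 at the transition state, and O2-C5 has made 53% of its change in bond order. Around the rest of the ring, the optimised structure has a bond order of 1.34 for O2-C4, a bond order of 1.22 for C9-C5 and a bond order of 1.48 for C4-C9. The transition state is central, and the path has a single stage.

For the oxygen, the path shows -0.39 e on O2 at the reactant end of the path and -0.44 e on O2 at the transition state. At the other end of the breaking bond stand 0.09 e on C5 at the reactant end of the path and 0.06 e on C5 at the transition state.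

The height of that point and the end of the step remain. The level is ωB97M-V/def2-TZVP//B3LYP-D3(BJ)/def2-SVP in the gas phase and the energies are given in free energy (harmonic, 1 atm), unless something else is named; a barrier is counted from the reactant at its lowest located minimum. The step has a barrier in free energy (harmonic, 1 atm) above the reactant at its lowest located minimum at ωB97M-V/def2-TZVP//B3LYP-D3(BJ)/def2-SVP in the gas phase that comes to 29.5 kcal/mol. It ends with a reaction energy of -23.0 kcal/mol in free energy (harmonic, 1 atm) between the separate, relaxed molecules of the two sides at ωB97M-V/def2-TZVP//B3LYP-D3(BJ)/def2-SVP in the gas phase.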